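Start with the drawing alone: `O=[C:9]=[C:3](F)F.CC(C)[C:2]#[C:7]C>>CC(C)[C:2]1=[C:7](C)[C:9](=O)[C:3]1(F)F`. Read it atom by atom and take nothing on trust. On the left, C3 carries two fluorine atoms and is doubly bonded to C9, and C9 carries the oxygen atom, doubly bonded as well. In the second molecule C2 and C7 share a triple bond; C2 carries the isopropyl group and C7 the methyl group. Each alkyne carbon has one carbon substituent, and the two substituents differ. On the right, C3 is bonded to C2 and C9 is bonded to C7, with the fluorine atoms still on C3 and the oxygen atom still on C9. The drawing fixes which end meets which: the isopropyl carbon C2 goes to C3, the methyl carbon C7 goes to C9. Two bonds form, C3-C2 and C9-C7. C3-C9 drops to a single bond. C7-C2 stands as a double bond on the right. The product as drawn holds a four-membered ring, and the fluorine atoms and the isopropyl group sit on neighbouring ring atoms. As drawn, from left to right, this step is a [2+2] cycloaddition of a ketene with an alkyne to a cyclobutenone.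

The drawing shows which atoms end up joined. The height of the climb, the place of the saddle point and the sequence of the new bonds have to come from the calculation. On the conventions, energies are given in electronic energy at B3LYP-D3(BJ)/def2-SVP in the gas phase and a barrier is counted from the complex of the two partners, unless something else is named. For the bonds, the bond orders are of Wiberg's kind, in the IAO basis and the charges are IAO charges.

How high is the saddle point that this step has to cross? For it the calculation gives a 4.4 kcal/mol barrier in electronic energy above the complex of the two partners at B3LYP-D3(BJ)/def2-SVP in the gas phase. Beside that stands a 5.6 kcal/mol barrier in electronic energy above the complex of the two partners at ωB97M-V/def2-TZVP//B3LYP-D3(BJ)/def2-SVP in the gas phase.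

Where on the path does that saddle point sit? 16% of the stretch of the path in which the bonds change lies before the transition state. How much of the bond change is done there? The two forming bonds have made 20% of their change in bond order at the transition state, on average: by that measure (under 40% early, over 60% late) it is early; where it lies on the way, in per cent of the stretch, is another measure.

Do C3-C2 and C9-C7 change together, or one after the other? Along the path C3-C2 lags behind C9-C7. And where on the stretch is each of the two half changed? C9-C7 is half changed at 21% of the stretch of the path in which the bonds change, and C3-C2 is half changed at 68% of that stretch. Along the path the bonds change in one stage.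

Does C9-C7 look like a bond at the middle of the stretch, and how far is C3-C2 from being one there? 50% into the stretch of the path in which the bonds change, the electronic energy at B3LYP-D3(BJ)/def2-SVP in the gas phase stands at 0.0 kcal/mol above the complex of the two partners; C3-C2 is 2.48 Å long (bond order 0.29), C9-C7 is 1.58 Å long (0.76).

Now C3-C2, which links the carbon bearing the fluorine atoms to the carbon bearing the isopropyl group. Can it be called a bond yet? 99% into that stretch the energy stands at -37.2 kcal/mol; C3-C2 is 1.64 Å long (bond order 0.89), C9-C7 is 1.48 Å long (0.99). The point at 99% of that stretch is not the path's end: its energy stands 32.4 kcal/mol above the minimum at the product end of the path. The step as a whole comes out with a -69.6 kcal/mol reaction energy in electronic energy between the minima at the two ends of the path at B3LYP-D3(BJ)/def2-SVP in the gas phase.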